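At the reactant end of the path there are two separate molecules, each with its bonds as drawn: the azide `Clc1cccc([N:5]=[N+:1]=[N-:8])c1` and the alkene `C/[CH:4]=[CH:2]\[N+](=O)[O-]`. The step as a whole is written `Clc1cccc([N:5]=[N+:1]=[N-:8])c1.C/[CH:4]=[CH:2]\[N+](=O)[O-]>>C[C@@H:4]1[N:5](c2cccc(Cl)c2)[N:1]=[N:8][C@@H:2]1[N+](=O)[O-]`. The step drawn here, read from left to right, is a 1,3-dipolar cycloaddition of an azide to an alkene.

In the azide, a chain of three nitrogens stands on a benzene ring. N5 is the atom bonded to that ring, N1 is the middle atom of the chain and carries a formal positive charge, and N8 is the terminal atom and carries a formal negative charge. The ring also bears a chlorine atom, meta to the chain. The alkene has its double bond between C4 and C2: C4 bears a methyl group and C2 bears a nitro group. Reading across the arrow, N5-C4 forms, N8-C2 forms, and C4-C2 and N5-N1 each drop to a single bond. The product `C[C@H:4]1[C@@H:2]([N+](=O)[O-])[N:8]=[N:1][N:5]1c1cccc(Cl)c1` contains a five-membered ring of three nitrogens and two carbons. In that ring the aryl group stays on N5, the methyl group on C4 and the nitro group on C2. All atoms of both molecules end up in the one product. What the drawing leaves open is the path itself, and for that we turn to the calculation.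

For the numbers that come, energies are given in electronic energy at B3LYP-D3(BJ)/def2-SVP in the gas phase and a barrier is counted from the complex of the two partners, unless something else is named. The bond orders are of Wiberg's kind, in the IAO basis and the charges are IAO charges.

The atoms to watch are N5 with C4 and N8 with C2. For these two pairs, the point at 23% of the stretch of the path in which the bonds change has an electronic energy at B3LYP-D3(BJ)/def2-SVP in the gas phase of 15.4 kcal/mol above the complex of the two partners, with 2.32 Å for N5-C4 (bond order 0.15), 2.39 Å for N8-C2 (0.13).

Where does the transition state lie? The transition state lies at 46% of the stretch of the path in which the bonds change. How high does it stand? The calculation gives a 19.8 kcal/mol barrier at B3LYP-D3(BJ)/def2-SVP in the gas phase, in electronic energy, above the complex of the two partners. Beside it stands a 23.2 kcal/mol barrier at ωB97M-V/def2-TZVP//B3LYP-D3(BJ)/def2-SVP in the gas phase, in electronic energy, above the complex of the two partners.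

How far have the bond changes come at that saddle point? Judged by how far the bond changes have come at the transition state, 37% on average (under 40% early, over 60% late), the transition state is early; the per cent of the stretch says where it lies on the way, which is another measure. Which of the two new bonds has come further there? N5-C4 and N8-C2 are about equally far along at the transition state.

Do the two new bonds change together or one after the other? Along the path N5-C4 and N8-C2 change together. In the computed path, N5-C4 reaches half of its change at 55% of the stretch of the path in which the bonds change, and N8-C2 reaches half of its change at 57% of that stretch. The path has a single stage.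

Again the pairs N5 with C4 and N8 with C2 are the ones to read, and the point at 50% of the stretch of the path in which the bonds change has an electronic energy at B3LYP-D3(BJ)/def2-SVP in the gas phase of 19.6 kcal/mol above the complex of the two partners, with 2.06 Å for N5-C4 (bond order 0.41), 2.08 Å for N8-C2 (0.41).

At 50% of that stretch the path is not yet at its end: the energy there lies 37.1 kcal/mol above the minimum at the product end of the path. For the step as a whole the calculation arrives at a -17.5 kcal/mol reaction energy at B3LYP-D3(BJ)/def2-SVP in the gas phase, in electronic energy, between the minima at the two ends of the path.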